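`C[N:1]1[C:7](=[O:2])[C:6](=[O:4])[C:8](C=O)=[C:10]1C(F)(F)F`

A methyl group sits on N1, a formyl group on C8 and a trifluoromethyl group on C10, while C7 and C6 each carry a carbonyl oxygen, O2 and O4: `C[N:1]1[C:7](=[O:2])[C:6](=[O:4])[C:8](C=O)=[C:10]1C(F)(F)F>>C/[N:1]=[C:10](\C(F)(F)F)[C:8](C=O)=[C:6]=[O:4].[C-:7]#[O+:2]`. The step drawn here, read from left to right, is a loss of carbon monoxide from a pyrrole-2,3-dione to an imidoylketene. The reactant is a five-membered ring of N1, C7, C6, C8 and C10, in which the two carbonyl carbons are bonded directly to each other and C8 and C10 share the ring double bond. Two bonds break, N1-C7 and C7-C6, and both belong to C7. C7 departs with O2 as carbon monoxide, drawn with a triple bond between them, a formal negative charge on C7 and a formal positive charge on O2. The remaining atoms form an open chain. N1-C10 rises to a double bond. C8-C10 drops to a single bond. C6-C8 rises to a double bond, which gives C6 two double bonds, one to C8 and one to O4: this is the ketene unit of the product. Every barrier is taken from the reactant at its lowest located minimum; one level serves throughout, B3LYP-D3(BJ)/def2-SVP, and the energies are electronic; the structures are the gas-phase ones throughout, and a solvent model is laid on them in single-point calculations. This step's barrier is 46.5 kcal/mol in a conductor-like polarizable continuum model of acetonitrile and 48.4 kcal/mol in the SMD (solvation model based on density) continuum model of acetonitrile; the shift with the change of model is +1.9 kcal/mol. Across the 245 steps counted in this class, eight of ten shifts lie from +1.3 kcal/mol to +1.9 kcal/mol, around a median of +1.6 kcal/mol; this step, itself counted, lies at the upper edge of that span. As for a further step of this class, the estimate of the barrier in the SMD model of acetonitrile is the value in the conductor-like model of acetonitrile plus 1.6 kcal/mol, the margin being 0.3 kcal/mol, the farthest that the span runs from its median; the margin speaks of the shift alone and leaves open whether either model is right. This step's barrier by the rule is 46.5 kcal/mol plus 1.6 kcal/mol, which is 48.1 kcal/mol; in the SMD model of acetonitrile the calculation finds 48.4 kcal/mol; the two lie 0.3 kcal/mol apart, inside the margin; with nothing added the gap would be 1.9 kcal/mol.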